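`CC(=O)[C:9](C(C)=O)=[S+:5][O-:2].CC(=O)[C:7]#[CH:1]`

The bonds to make are C9-C7 and O2-C1, in the step `CC(=O)[C:9](C(C)=O)=[S+:5][O-:2].CC(=O)[C:7]#[CH:1]>>CC(=O)[C:9]1(C(C)=O)[S:5][O:2][CH:1]=[C:7]1C(C)=O`. C9-S5 drops to a single bond, and C7-C1, drawn triple on the left, stands double on the right. The new ring holds five atoms, C9, S5, O2, C1 and C7; C9 keeps both of its acetyl groups and C7 keeps its one. The step drawn here, read from left to right, is a 1,3-dipolar cycloaddition of a sulfine (a thiocarbonyl oxide) to an alkyne.

A sceptic now asks what the word barrier means for this step. Which kind of energy is meant? From where is it counted? What has to be fixed before any figure means anything? The convention comes here: unless the sentence names something else, read every energy as electronic energy at ωB97M-V/def2-TZVP on geometries from B3LYP-D3(BJ)/def2-SVP in the gas phase and every barrier as measured from the separated molecules. The step has to pass a 19.0 kcal/mol barrier in electronic energy above the separated molecules at ωB97M-V/def2-TZVP//B3LYP-D3(BJ)/def2-SVP in the gas phase.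

What does zero-point vibration do to that figure? With that term included, the step shows a 20.1 kcal/mol barrier in electronic energy with zero-point energy above the separated molecules at ωB97M-V/def2-TZVP//B3LYP-D3(BJ)/def2-SVP in the gas phase. The next kind of energy brings a 19.5 kcal/mol barrier in enthalpy above the separated molecules at ωB97M-V/def2-TZVP//B3LYP-D3(BJ)/def2-SVP in the gas phase. The quantity of activation that enters a rate compares the transition state with its starting point at a chosen temperature and standard state. The calculation arrives at a 34.1 kcal/mol barrier in free energy (harmonic, 1 atm) above the separated molecules at ωB97M-V/def2-TZVP//B3LYP-D3(BJ)/def2-SVP in the gas phase. How much hangs on the treatment of the low modes? Their handling after Grimme brings a 34.3 kcal/mol barrier in free energy (low modes after Grimme, 1 atm) above the separated molecules at ωB97M-V/def2-TZVP//B3LYP-D3(BJ)/def2-SVP in the gas phase. And the standard state? Its change leaves the step with a 32.4 kcal/mol barrier in free energy (low modes after Grimme, 1 M) above the separated molecules at ωB97M-V/def2-TZVP//B3LYP-D3(BJ)/def2-SVP in the gas phase.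

One question is still open: the zero. The separated molecules are one starting point; the complex that they form, at the reactant end of the path, is another. Counted from that complex, the step has a 28.8 kcal/mol barrier in electronic energy above the complex of the two partners at ωB97M-V/def2-TZVP//B3LYP-D3(BJ)/def2-SVP in the gas phase. The free-energy count from the same complex brings a 30.6 kcal/mol barrier in free energy (low modes after Grimme, 1 M) above the complex of the two partners at ωB97M-V/def2-TZVP//B3LYP-D3(BJ)/def2-SVP in the gas phase. How far apart do the two zeros lie? Counted from the complex of the two partners the barrier in electronic energy at B3LYP-D3(BJ)/def2-SVP in the gas phase is 13.0 kcal/mol higher than counted from the separated molecules. The depth of the complex is no sharp number here: in a double-zeta basis close partners borrow each other's basis functions, and that lowers both the complex and the transition state by a few kcal/mol against the separated molecules.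

Where does the step lead? The step has a reaction energy that comes to -49.4 kcal/mol in electronic energy between the minima at the two ends of the path at ωB97M-V/def2-TZVP//B3LYP-D3(BJ)/def2-SVP in the gas phase. The path also has a reaction energy that comes to -56.4 kcal/mol in electronic energy between the minima at the two ends of the path at B3LYP-D3(BJ)/def2-SVP in the gas phase.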